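`[Rh+2:3]<-1<-2<-3<-4([O:4]C(C)=[O:5])(<-[n:2]5c(cccc5-c5ccco5)-c5cccn[cH:6]5)<-[c]5(C)[c]1([c-]4([c]3(C)[c]52C)C)C`

The organic partner is a pyridine held on rhodium through N2, with a furyl ring on the carbon to one side of N2 and a further pyridine ring on the carbon to the other side. The bond between the pyridine rings joins a carbon beside N2 to a carbon beside C6, and C6 carries H6 and stands next to the nitrogen of its own ring. The step reads `[Rh+2:3]<-1<-2<-3<-4([O:4]C(C)=[O:5])(<-[n:2]5c(cccc5-c5ccco5)-c5cccn[cH:6]5)<-[c]5(C)[c]1([c-]4([c]3(C)[c]52C)C)C>>[Rh+2:3]<-1<-2<-3<-4<-5(<-[c-]6(C)[c]1([c]4([c]2([c]36C)C)C)C)([c:6]1c(cccn1)-c1[n:2]5c(-c2ccco2)ccc1)<-[O:4]=C([OH:5])C`. The change drawn is a metalation of an aromatic carbon by rhodium, with the proton passed to a bound carboxylate. By the drawing, Rh3-C6 and H6-O5 form, and C6-H6 breaks. The ligands of Rh3 at the start include pentamethylcyclopentadienyl and acetate. At the start, O4 is the acetate oxygen on the metal and O5 the carbonyl oxygen. The energies and coordinates rest on a neural network potential, OrbMol v2. The new ring of the final form contains Rh3, N2, C6 and the carbons of the link between the pyridines, and acetic acid stays on the metal through O4. The complex carries a single positive charge in all, with no counterion. The start is the form with one carboxylate arm free, and the cost of getting there from the chelate is not counted.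

The forecaster saw the drawing, the kind of step and a note on the starting form, and no number. It reckoned that the barrier had to pay for opening the acetate to a single-oxygen form, a mistake since the start is already in that form, and for turning O5 toward H6. Crowding added to that cost, it judged, as N2 belongs to a pyridine substituted on both sides, the furyl group presses against the ring ligand, and the biaryl must twist towards planarity for the metallacycle to close. Against this, it mistakenly took C6-H6 to be unusually acidic, with H6 beside the other pyridine nitrogen (in pyridine itself that is the least acidic position), and it counted on the electron-rich acetate and the cationic metal working well together in the gas phase, which led it to a middling barrier. For the overall step it weighed a strong new bond from rhodium to a carbon next to ring nitrogen against the loss of the rhodium-acetate ion pairing, with only neutral acid left on the metal. That balance looked uphill, but a hydrogen bond from O5-H6 to the neighbouring ring nitrogen seemed to offset most of the cost, leaving the end slightly above the start. The saddle point it pictured as fairly central, with the proton in mid-transfer, the rhodium-carbon bond almost formed and C6-H6 well stretched.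

OrbMol v2 was fitted to ωB97M-V/def2-TZVPD, and a small network taught at this level on like steps corrected its electronic energies. Zero-point energy is left out of the electronic energies, and a hydrogen moves in this step. The measure is gas-phase electronic energy, from the starting minimum. The computation finds an 8.3 kcal/mol barrier. The barrier rests on one starting conformer. The guess for the barrier, 17.0 kcal/mol, proved 8.7 kcal/mol too high. The second minimum sits 14.4 kcal/mol below the first, which leaves 22.7 kcal/mol for the reverse step. The guess for the end minus the start, 2.0 kcal/mol, turned out 16.4 kcal/mol too high.

The geometry completes the account. At the top of the barrier Rh3-C6 comes to 2.24 Å; it is 3.07 Å in the starting form and 2.00 Å in the final form. For Rh3-C6 at the transition state the guess stood at 2.23 Å, 0.01 Å too short. In the starting form C6-H6 is 1.08 Å, at the top of the barrier 1.30 Å. The guess of 1.36 Å for C6-H6 in the transition structure was 0.06 Å too long. H6-O5 is 1.37 Å at the top of the barrier and 0.98 Å in the final form. Rh3-O4 is 2.02 Å in the starting form, 2.10 Å at the top of the barrier and 2.17 Å in the final form. The angle C6-H6-O5 is 160° at the top of the barrier. The angle O4-Rh3-C6 measures 98° at the top of the barrier. The angle N2-Rh3-C6 moves from 76° at the top of the barrier to 79° in the final form.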